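Let us start with what is drawn on the board. The reactant `N[c:3]1[n:9][n:1][o:8][cH:5]1` is a five-membered ring, and an amino group sits on C3. C3 is bonded to N9 on one side and to C5 on the other. C5 carries a hydrogen and is bonded to O8. The ring is completed by N1, which sits between O8 and N9.

The products are `N[C:3]#[CH:5]` and `[N+:1](=[N-:9])=[O:8]`. So two ring bonds have to go: C3-N9 breaks and C5-O8 breaks. That leaves C3 and C5 as one fragment, still carrying the amino group and the hydrogen, and C3-C5 is drawn as a triple bond in the product. The three heteroatoms O8, N1 and N9 leave as the second fragment, with a formal positive charge on N1 and a formal negative charge on N9.

At the saddle point the reacting atoms form a ring of five atoms, the same five we have just walked around.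

Now we ask the energy questions. How high is the climb to that saddle point? What is the reaction energy between the two ends of the path? And what does the number become when we keep the geometries and change the level? One convention before any number: what follows is electronic energy at B3LYP-D3(BJ)/def2-SVP in the gas phase wherever nothing else is named, with each barrier counted from the minimum at the reactant end of the path.

For the climb itself, the calculation finds a barrier of 68.0 kcal/mol in electronic energy above the minimum at the reactant end of the path at B3LYP-D3(BJ)/def2-SVP in the gas phase. The two ends of the path are separated by a reaction energy of 41.9 kcal/mol in electronic energy between the minima at the two ends of the path at B3LYP-D3(BJ)/def2-SVP in the gas phase.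

Next we take away the dispersion term, and we get a barrier of 68.3 kcal/mol in electronic energy above the minimum at the reactant end of the path at B3LYP/def2-SVP//B3LYP-D3(BJ)/def2-SVP in the gas phase. As for that term, at B3LYP-D3(BJ)/def2-SVP, in electronic energy, the D3(BJ) dispersion term moves the barrier, counted from the minimum at the reactant end of the path, by 0.3 kcal/mol, which counts as about the same. Alongside it comes a reaction energy of 40.9 kcal/mol in electronic energy between the minima at the two ends of the path at B3LYP/def2-SVP//B3LYP-D3(BJ)/def2-SVP in the gas phase.

Then we turn to the remaining level, where the computed value is a barrier of 74.3 kcal/mol in electronic energy above the minimum at the reactant end of the path at ωB97M-V/def2-TZVP//B3LYP-D3(BJ)/def2-SVP in the gas phase. With it comes a reaction energy of 43.6 kcal/mol in electronic energy between the minima at the two ends of the path at ωB97M-V/def2-TZVP//B3LYP-D3(BJ)/def2-SVP in the gas phase. Against our starting level, in electronic energy in the gas phase, the change from B3LYP-D3(BJ)/def2-SVP to ωB97M-V/def2-TZVP//B3LYP-D3(BJ)/def2-SVP raises the barrier, counted from the minimum at the reactant end of the path, by 6.3 kcal/mol.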